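Here is the step you asked about, `[Au+:3]<-1(<-[C:2](c2c([NH2:5])ccc(c2)-c2cn(nn2)CC(NCc2ccccc2)=O)#[C:1]1C)<-[C:4]1N(c2c(cccc2C)C)C=CN1c1c(cccc1C)C>>[Au:3](<-[C:4]1N(c2c(cccc2C)C)C=CN1c1c(cccc1C)C)[C:2]1=[C:1]([NH2+:5]c2c1cc(cc2)-c1nnn(CC(NCc2ccccc2)=O)c1)C`. The source of energies and structures is OrbMol v2, which is a neural network potential. Your question was how much this ring closure costs, and the answer starts at the far end of the drawing. There a benzyl group sits on the amide nitrogen. The amide carbonyl carbon carries a methylene, and that methylene sits on a nitrogen of a triazole ring. A carbon of the triazole joins a benzene ring, which bears the amine N5 on a carbon and the alkyne carbon C2 on the next. C2 is triply bonded to C1, C1 carries a methyl group, and Au3 holds C2 and C1 together. The ligands on Au3 at the start include a dixylyl imidazolylidene carbene. The complex holds a single positive charge overall, and the counterion was left out. What happens here is the closure of a five-membered ring by a neighbouring heteroatom on a gold-bound alkyne. In the drawing C1-N5 forms while Au3-C1 breaks.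

The forecaster was given the drawing, the kind of step, the method and a note on the starting form, but no number. It took the carbene at C4 as a strong donor that left the metal a little less hungry for electrons, yet held the vinyl gold end firmly in line, and it set aside the xylyl groups and the triazole and amide arm as spectators. It reasoned that N5 had to reach C1 across a gap kept open by the straight alkyne, so the alkyne had to bend at a cost while gold slipped onto C2 alone. It noted that the amino-bearing ring favoured positive charge at C2, against the polarisation needed, with only mild help from the methyl on C1. Against that it weighed a good nucleophile and a cation with no charge separation to pay for, and it settled on a moderate barrier. It pictured a saddle point moderately early to central, with gold already largely moved onto C2. For the end it set a strong carbon-nitrogen bond and a gold-carbon sigma bond against the lost alkyne complexation and a charged ammonium nitrogen, and it judged the net gain mild.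

Now to the cost itself. OrbMol v2 aims to copy ωB97M-V/def2-TZVPD; a small network taught at this level on similar steps corrected its electronic energies. Zero-point energy is left out of the electronic energies. Barriers count from the starting form, as gas-phase electronic energy, unless said otherwise. The closure has a barrier that comes to 13.2 kcal/mol in electronic energy. The path started from a single initial conformer. For the barrier in electronic energy the forecast stood at 15.0 kcal/mol, 1.8 kcal/mol too high. The second minimum sits 6.5 kcal/mol below the first in electronic energy. The guess for end minus start in electronic energy, -8.0 kcal/mol, ended up 1.5 kcal/mol too low. That leaves 19.7 kcal/mol in electronic energy for the reverse step. The thermal terms stem from the uncorrected potential. The step then carries a free energy barrier of 14.0 kcal/mol at 298 K and one atmosphere (low modes after Grimme), and in free energy at 298 K the end lies at -2.0 kcal/mol against the start.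

Now the geometry. At the saddle point C1-N5 is 2.28 Å, in the second minimum 1.52 Å. The guess for C1-N5 in the transition structure, 2.05 Å, came out 0.23 Å too short. Au3-C1 goes from 2.23 Å through 2.74 Å at the saddle point to 3.08 Å. For Au3-C1 at the saddle point the forecast came to 2.75 Å, 0.01 Å too long. Follow the metal along the path. Au3-C2 stands at 2.08 Å at the saddle point, against 2.23 Å in the first minimum and 2.04 Å in the second minimum. The angle Au3-C2-C1 reads 107° in the transition state, against 74° in the first minimum and 130° in the second minimum. In the first minimum C2-C1 is 1.23 Å, at the transition state 1.26 Å, in the second minimum 1.33 Å. At the transition state the angle C4-Au3-C2 is 178°, in the second minimum 177°.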